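In `C[n:4]1[n:7][n:2][c:5](-c2ccc(-c3ccc(C(F)(F)F)cc3)o2)[n:6]1>>C[N-:4][N+:6]#[C:5]c1ccc(-c2ccc(C(F)(F)F)cc2)o1.[N:7]#[N:2]` two bonds of the ring have to break, C5-N2 and N4-N7, and no bond forms between atoms that were apart. The reactant is a neutral five-membered ring made of one carbon atom, C5, and four nitrogen atoms. Round the ring from N4 the atoms run N7, N2, C5 and N6, and N6 closes the ring back to N4. N4 carries a methyl group, the one substituent on a ring nitrogen. C5 carries a furan ring, attached through a furan carbon next to the furan oxygen. The other carbon next to that oxygen bears a phenyl ring, and a trifluoromethyl group stands para on this phenyl ring. Two fragments result from the cuts. N7 and N2 leave as a free molecule of dinitrogen, the two atoms joined by a triple bond. The other fragment is an open chain in which C5, still bearing the furan ring, is joined to N6 by a triple bond. In that chain N6 bears a formal positive charge and N4 a formal negative charge, and the two charged atoms are bonded to each other.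

48 reactions that we have computed ourselves make up a card (a summary in numbers, counted over reactions of one class) of this reaction's class: each is, as drawn, a loss of dinitrogen from a 2-substituted tetrazole to a nitrile imine; they all start from a 2-methyltetrazole whose position 5 bears a furan-2-yl ring with a group at its own position 5. Energies are electronic energies at ωB97M-V/def2-TZVP//B3LYP-D3(BJ)/def2-SVP in the gas phase; a barrier counts from the minimum at the reactant end of the path. Half of the card's barriers lie under 51.4 kcal/mol, half over it; the middle eight tenths reach from 50.6 kcal/mol to 52.1 kcal/mol. As an estimate for a member left out, the median of the others has a mean absolute error of 0.5 kcal/mol; for 100% of the members it lies within two kcal/mol. For this reaction, left out of the count, the card says 51.4 kcal/mol. The calculation on this reaction itself puts the barrier at 51.8 kcal/mol. This barrier lies inside the span in which eight of ten of the card's barriers lie. The estimate missed by 0.4 kcal/mol, too low; that is about as large as the card's mean error of 0.5 kcal/mol. At the saddle point, in eight of ten of the card's reactions C5-N2 measures between 1.80 Å and 1.81 Å; the card's estimate is 1.81 Å, the calculated length 1.81 Å; in eight of ten of the card's reactions N4-N7 measures between 2.07 Å and 2.13 Å; the card's estimate is 2.10 Å, the calculated length 2.12 Å.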